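The ring in which the bonds change holds six atoms at the saddle point of `Cl[C:7]1=[CH:4]C[CH:6]=[CH:9]1.Fc1cc(F)cc([CH:1]=[O:2])c1>>Fc1cc(F)cc([C@H:1]2[C@@H:6]3C[C@@H:4]([C:7](Cl)=[CH:9]3)[O:2]2)c1`: C1, C6, C9, C7, C4 and O2. As drawn, from left to right, this step is a hetero-Diels-Alder reaction of a diene with a heterodienophile.

Which bonds must change? The five-membered ring carries chlorine on C7. Its two carbon-carbon double bonds are C7-C4 and C6-C9, and a methylene carbon links C4 to C6. The aldehyde on the difluorophenyl ring offers C1 and O2. Two bonds form between the partners: C6-C1 and C4-O2. C1-O2 drops to a single bond, C7-C4 and C6-C9 each drop to a single bond, and C9-C7 rises to a double bond. In the drawn product, chlorine is still on C7, which is now doubly bonded to C9.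

Where do the structures for all the energies come from? The saddle point and the minima on both sides were optimised at B3LYP-D3(BJ)/def2-SVP, in gas phase. Every other level here is a single point on those geometries.

How high is the saddle point at the level of the geometry, and where does the step end? Unless the sentence names something else, read every energy as electronic energy at B3LYP-D3(BJ)/def2-SVP in the gas phase and every barrier as measured from the separated molecules. The calculation gives a barrier of 16.1 kcal/mol at B3LYP-D3(BJ)/def2-SVP in the gas phase, in electronic energy, above the separated molecules. For the whole step it finds a -8.5 kcal/mol reaction energy at B3LYP-D3(BJ)/def2-SVP in the gas phase, in electronic energy, between the separate, relaxed molecules of the two sides.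

What value does another level put on the same saddle point, and how large is the shift in each case? Which way does each shift go?

Single points on those structures yield a barrier of 16.9 kcal/mol at M06-2X/6-31G(d)//B3LYP-D3(BJ)/def2-SVP in the gas phase, in electronic energy, above the separated molecules. From the same structures comes a -15.1 kcal/mol reaction energy at M06-2X/6-31G(d)//B3LYP-D3(BJ)/def2-SVP in the gas phase, in electronic energy, between the separate, relaxed molecules of the two sides. And the shift for this level? Set against B3LYP-D3(BJ)/def2-SVP, M06-2X/6-31G(d)//B3LYP-D3(BJ)/def2-SVP moves the barrier, counted from the separated molecules, by 0.8 kcal/mol: the two values count as about the same; both barriers are in electronic energy in the gas phase.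

One more level uses the same name for its functional, with another basis set. Here the saddle point stands at a barrier of 18.5 kcal/mol at M06-2X/6-311+G(d,p)//B3LYP-D3(BJ)/def2-SVP in the gas phase, in electronic energy, above the separated molecules. The two sides of the step are separated by a -11.6 kcal/mol reaction energy at M06-2X/6-311+G(d,p)//B3LYP-D3(BJ)/def2-SVP in the gas phase, in electronic energy, between the separate, relaxed molecules of the two sides. What is the shift this time? Set against B3LYP-D3(BJ)/def2-SVP, M06-2X/6-311+G(d,p)//B3LYP-D3(BJ)/def2-SVP raises the barrier, counted from the separated molecules, by 2.4 kcal/mol; both barriers are in electronic energy in the gas phase.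

One level remains. On the same geometries the calculation arrives at a barrier of 20.6 kcal/mol at ωB97X-D/6-311+G(d,p)//B3LYP-D3(BJ)/def2-SVP in the gas phase, in electronic energy, above the separated molecules. The step as a whole comes with a -9.7 kcal/mol reaction energy at ωB97X-D/6-311+G(d,p)//B3LYP-D3(BJ)/def2-SVP in the gas phase, in electronic energy, between the separate, relaxed molecules of the two sides. One shift remains to be read. Set against B3LYP-D3(BJ)/def2-SVP, ωB97X-D/6-311+G(d,p)//B3LYP-D3(BJ)/def2-SVP raises the barrier, counted from the separated molecules, by 4.5 kcal/mol; both barriers are in electronic energy in the gas phase.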